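The ring of atoms in which the bonds change, in `Br[C:9]([CH:3]=[CH2:4])=[CH2:7].C/[N:5]=[CH:8]/c1cccc(C#N)c1>>C[N:5]1[CH2:7][C:9](Br)=[CH:3][CH2:4][C@@H:8]1c1cccc(C#N)c1`, counts six at the saddle point: C4, C3, C9, C7, N5 and C8. As drawn, from left to right, this step is a hetero-Diels-Alder reaction of a diene with a heterodienophile.

Read from the structures, two bonds form. C4-C8 joins the methylene end C4 to the carbon that carries the aryl ring with its cyano group. C7-N5 joins the other methylene end to the nitrogen that carries the methyl group. C8-N5 drops to a single bond, C4-C3 drops to a single bond, C9-C7 drops to a single bond, and C3-C9 rises to a double bond. The bromine stays on C9.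

The saddle point, endo in shape, and the minima on both sides were optimised at B3LYP-D3(BJ)/def2-SVP in the gas phase; every other level here is a single point on those geometries. How high is the barrier at the geometry's own level? What do the other levels give for the same step, and how far do their values stand from the first?

Unless something else is named, an energy here is an electronic energy at B3LYP-D3(BJ)/def2-SVP in the gas phase and a barrier is counted from the separated molecules. The calculation arrives at a barrier of 18.1 kcal/mol above the separated molecules, in electronic energy at B3LYP-D3(BJ)/def2-SVP in the gas phase. A single point with a second basis set on those geometries brings a barrier of 18.6 kcal/mol above the separated molecules, in electronic energy at B3LYP-D3(BJ)/6-31G(d)//B3LYP-D3(BJ)/def2-SVP in the gas phase. A single point with a second functional, on the basis set of the geometry, brings a barrier of 21.6 kcal/mol above the separated molecules, in electronic energy at ωB97X-D/def2-SVP//B3LYP-D3(BJ)/def2-SVP in the gas phase.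

Now the reaction energies, in the same order of levels. For the whole step, the computed result is a reaction energy that comes to -31.7 kcal/mol between the separate, relaxed molecules of the two sides, in electronic energy at B3LYP-D3(BJ)/def2-SVP in the gas phase. The second basis set brings a reaction energy that comes to -31.0 kcal/mol between the separate, relaxed molecules of the two sides, in electronic energy at B3LYP-D3(BJ)/6-31G(d)//B3LYP-D3(BJ)/def2-SVP in the gas phase. The second functional brings a reaction energy that comes to -39.8 kcal/mol between the separate, relaxed molecules of the two sides, in electronic energy at ωB97X-D/def2-SVP//B3LYP-D3(BJ)/def2-SVP in the gas phase.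

Now the shifts of the barrier against the geometry's own level, again in that order. Set against B3LYP-D3(BJ)/def2-SVP, B3LYP-D3(BJ)/6-31G(d)//B3LYP-D3(BJ)/def2-SVP moves the barrier, counted from the separated molecules, by 0.5 kcal/mol: the two values count as about the same; both barriers are in electronic energy in the gas phase. For the single point with the second functional, set against B3LYP-D3(BJ)/def2-SVP, ωB97X-D/def2-SVP//B3LYP-D3(BJ)/def2-SVP raises the barrier, counted from the separated molecules, by 3.5 kcal/mol; both barriers are in electronic energy in the gas phase.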